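`FC(F)[C:7]#[N+:5][S-:8].C[C:3](C)=[CH:4]C=O>>C[C:3]1(C)[C:7](C(F)F)=[N:5][S:8][C@H:4]1C=O`

`FC(F)[C:7]#[N+:5][S-:8].C[C:3](C)=[CH:4]CC#N>>C[C:3]1(C)[C:7](C(F)F)=[N:5][S:8][C@H:4]1CC#N`

The pair shown is made of two reactions of a single class: from left to right as drawn, a 1,3-dipolar cycloaddition of a nitrile sulfide to an alkene each time.

Same in both: the left-hand side is the nitrile sulfide, with the difluoromethyl group on C7, C7 triple-bonded to N5, and S8 on N5, plus an alkene whose C3 carries two methyl groups and whose C4 carries one hydrogen and the group that varies. The right-hand side of each is a single molecule, a five-membered ring running C3, C7, N5, S8, C4. Two bonds form, again in both: C7-C3 and S8-C4 are new on the right. Nothing is lost outright, though C3-C4 drops to a single bond, and C7-N5 is drawn triple on the left and double on the right. The formal charges on N5 and S8 are gone from the right-hand side. Now the one change. In the formyl member, C4 bears the formyl group, its carbonyl carbon bonded straight to C4. In the cyanomethyl member, C4 bears the cyanomethyl group, a methylene bonded to C4 with the cyano group on that methylene. On both sides of each reaction the group sits on C4, an atom whose bonds change: on the left at the alkene end, on the right at the ring carbon bonded to S8 and C3.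

The four numbers rest on the structures optimised in the gas phase; what is compared throughout is the electronic reaction energy at B3LYP-D3(BJ)/def2-SVP; reaction energies are ranked with their signs, the more negative being the lower, and not ranked at 1.0 kcal/mol or less apart; a reaction energy is, for both members, the difference between the separate, relaxed molecules of the two sides, left-hand side subtracted from right-hand side.

The reaction energies in the gas phase are -46.3 kcal/mol (the formyl member) and -51.7 kcal/mol (the cyanomethyl member): the cyanomethyl member is lower in reaction energy by 5.4 kcal/mol.

In a conductor-like polarizable continuum model of acetonitrile, -44.3 kcal/mol is computed as the reaction energy of the formyl member, -49.9 kcal/mol as that of the cyanomethyl member, so that the cyanomethyl member lies 5.6 kcal/mol lower.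

The difference, the cyanomethyl member's reaction energy less the formyl member's, is what a formal exchange would cost or give: the cyanomethyl member's reaction forwards together with the formyl member's backwards.

The step from the gas phase to the conductor-like model of acetonitrile changes the reaction energy of the formyl member by +2.0 kcal/mol and that of the cyanomethyl member by +1.8 kcal/mol; that takes the difference from -5.4 kcal/mol to -5.6 kcal/mol: a change of 0.2 kcal/mol.

In this class, where 1,131 pairs of 621 reactions are counted, the median shift of a reaction energy is 2.7 kcal/mol in size, the median change of a difference 0.8 kcal/mol; eight in ten differences change by 1.6 kcal/mol or less; ranking is possible in the gas phase for 879 pairs: in the conductor-like model of acetonitrile the ranking comes out the same in 811, opposite in 2, too close to call in 66; this pair was itself counted.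

If a further pair from the class is to be judged, the difference in the conductor-like model of acetonitrile can be put equal to the one in the gas phase, a rule that is off by 1.6 kcal/mol or less eight times out of ten; the ranking is kept in 811 of 879 ranked pairs; the 0.8 kcal/mol of a difference compares with 2.7 kcal/mol for a reaction energy on its own: at least double; the counts compare one setting with the other and give no verdict on the continuum model.

For this pair the rule is off by 0.2 kcal/mol, a miss within the 1.6 kcal/mol that covers eight pairs in ten; the ranking is the same both times: the cyanomethyl member lies lower in the gas phase and in the conductor-like model of acetonitrile.

How often such an estimate holds was counted on some computed cases of the class; for further cases it may hold less often.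

With the geometries unchanged, a better level, ωB97M-V/def2-TZVP, gives gas-phase reaction energies of -56.6 kcal/mol for the formyl member and -59.6 kcal/mol for the cyanomethyl member.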